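In `CN(C)C(=O)[C@@H:4]([CH3:2])[N+:7](C)(C)[O-:1]>>CN(C)C(=O)[CH:4]=[CH2:2].C[N:7](C)[OH:1]`, C4 of the reactant carries four substituents: the dimethylamide group through its carbonyl carbon, the methyl carbon C2, the nitrogen N7 and one hydrogen. As drawn, from left to right, this step is a Cope elimination. N7 bears a formal positive charge, two methyl groups and O1, an oxygen with a formal negative charge and a single bond partner. The reactant is a neutral amine oxide whose two formal charges sit on neighbouring atoms. H2 is one of the three hydrogens on C2, and C2 and N7 are both direct neighbours of C4. C4 is a stereocentre in the reactant and none in the alkene of the product side. Two separate molecules stand on that side. One is an alkene, in which C4, bearing the dimethylamide group and one hydrogen, is doubly bonded to the methylene end C2. The other is a hydroxylamine, in which N7 bears two methyl groups and O1, O1 bears the former H2, and neither atom carries a formal charge. H2 passes from C2 to O1, and H2-O1 is the one new bond. H2-C2 breaks, C4-N7 breaks, and C2-C4 rises to a double bond. The geometries come from B3LYP-D3(BJ)/def2-SVP and stay the same at both levels; the comparison is of electronic energies in the gas phase; a reaction energy is the difference between the separate, relaxed molecules of the two sides. This step's reaction energy reads 1.7 kcal/mol at B3LYP/def2-SVP and 10.6 kcal/mol at B3LYP-D3(BJ)/def2-SVP: the reaction energy shifts by +8.9 kcal/mol. Among the 61 steps counted for this class, the median shift is +8.2 kcal/mol, with eight of ten between +6.5 kcal/mol and +10.3 kcal/mol; this step, one of those counted, lies inside that span. For a further step of this class, the class's rule gives its reaction energy at B3LYP-D3(BJ)/def2-SVP as the one at B3LYP/def2-SVP plus 8.2 kcal/mol; the margin is 2.1 kcal/mol, that span's farthest reach from its median; the margin tells how well the one level can stand in for the other in this class, not how accurate either is. Applied to this step, the rule turns 1.7 kcal/mol into 9.9 kcal/mol (plus 8.2 kcal/mol); at B3LYP-D3(BJ)/def2-SVP the calculation gives 10.6 kcal/mol, 0.7 kcal/mol away, inside the margin.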